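What bonds change in the step `N[C@H:5]1[NH:6][C:3](=O)[C@H:7]1N>>N/[CH:5]=[CH:7]\N.O=[C:3]=[NH:6]`, and what barrier does it carry?

In `N[C@H:5]1[NH:6][C:3](=O)[C@H:7]1N` an amino group sits on each of C5 and C7, a carbonyl oxygen sits on C3, and one hydrogen sits on N6. A class means here the same pattern of bonds that form, break or change their order, between the same elements; its members are steps of two public data sets, computed anew.

The reactant is a neutral cyclic amide, a four-membered ring built from C5, N6, C3 and C7 in that sequence. Besides its amino group, C5 holds one hydrogen and is bonded to N6 and C7, so two nitrogen atoms sit on C5. C7 also holds one hydrogen beside its amino group, and its ring neighbours are C5 and the carbonyl carbon C3. C3 bears no hydrogen, and N6 is the amide nitrogen, bonded to C3 and C5. The ring carries no further substituent, and C5 and C7 are both drawn as stereocentres.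

Two bonds break in this step, C7-C3 and C5-N6, and these two ring bonds share no atom. The remaining two ring bonds stay in place: C5-C7 rises to a double bond, and N6-C3 rises to a double bond. No bond forms between atoms that were unbonded in the reactant, and every hydrogen stays on its atom. At the saddle point the reacting atoms C5, N6, C3 and C7 form a ring of four atoms.

Two molecules leave the step. In `N/[CH:5]=[CH:7]\N`, a diamine of ethene, C5 and C7 each bear one amino group and one hydrogen, with the amino groups drawn cis across the new double bond. In `O=[C:3]=[NH:6]`, isocyanic acid, C3 bears two double bonds, one to oxygen and one to N6, and N6 bears its hydrogen.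

Both barriers are electronic energies in the gas phase, counted from the minimum at the reactant end of the path, on geometries from B3LYP-D3(BJ)/def2-SVP. 28.4 kcal/mol at B3LYP/def2-SVP, 27.8 kcal/mol at B3LYP-D3(BJ)/def2-SVP: this step's barrier moves by -0.6 kcal/mol between the two. Eight of ten of the 85 steps of its class computed alike show a move between -0.8 kcal/mol and +0.1 kcal/mol, with a median of -0.5 kcal/mol: this step lies inside that span. The class's median move, -0.5 kcal/mol, is small: what counts on a next step of this class computed alike is the allowance: the barrier at B3LYP/def2-SVP with the median added came within 0.6 kcal/mol of the barrier at B3LYP-D3(BJ)/def2-SVP in eight of ten or more of these steps. On this step itself 28.4 kcal/mol with the median added gives 27.9 kcal/mol, 0.1 kcal/mol from the 27.8 kcal/mol at B3LYP-D3(BJ)/def2-SVP: within that allowance; with nothing added the two barriers lie 0.6 kcal/mol apart; this step is itself among the 85 steps counted.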